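In `CCC#[C:6][C:1]#[N:2]>>CCC#[C:6][N+:2]#[C-:1]`, the bond C6-N2 forms. The bond C6-C1 breaks. This step is classed by the bonds that change in it: a carbon-nitrogen bond forms and a carbon-carbon bond breaks; the other members are steps that start from one molecule, taken from two public data sets and computed anew, that share this pattern. Membership goes by the changing bonds and by which of them share an atom, not by what else the molecule bears; the largest member has 10 non-hydrogen atoms.

What is the starting molecule? `CCC#[C:6][C:1]#[N:2]` is an open chain of five carbons and one nitrogen. An ethyl group stands on one end of a carbon-carbon triple bond, and C6 is the other end of that triple bond.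

What sits at the reacting atoms? C6 bears the cyano group, in which C1 is tied to N2 by a triple bond. N2 is the terminal atom of the chain, with C1 as its one neighbour. None of the three reacting atoms bears a hydrogen, and none carries a formal charge as drawn.

What do the reacting atoms form on the way? At the saddle point, C6, C1 and N2 form a ring of three atoms.

What is new in the product? In `[C-:1]#[N+:2][C:6]#CCC`, the new bond joins C6 to N2, and N2 bears a formal positive charge. C1 is now the terminal atom, bound to N2 alone, and bears a formal negative charge.

Electronic energies in the gas phase, barriers from the minimum at the reactant end of the path; both levels on geometries from B3LYP-D3(BJ)/def2-SVP. At B3LYP/def2-SVP this step's barrier is 67.6 kcal/mol, at B3LYP-D3(BJ)/def2-SVP 67.5 kcal/mol: a move by -0.1 kcal/mol. The 297 steps of its class computed alike show -0.3 kcal/mol in the median for that change, eight of ten between -1.0 kcal/mol and +0.4 kcal/mol: this step lies inside that span. A small median move, -0.3 kcal/mol: the allowance is what to mind; take the barrier at B3LYP/def2-SVP of a next step computed alike and add the median of its class; the barrier at B3LYP-D3(BJ)/def2-SVP should lie within 0.7 kcal/mol of that: it held in eight of ten or more of these steps. With nothing added this step's barriers at B3LYP/def2-SVP and at B3LYP-D3(BJ)/def2-SVP lie 0.1 kcal/mol apart; once the median is added the distance is 0.2 kcal/mol (the sum: 67.3 kcal/mol): within the allowance; for this one step adding the median widens the miss. This step belongs to the 297 steps counted.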